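Student: How close can one get to the saddle point of this double hydrogen transfer from the drawings alone?

Let us begin with what the forecaster could see, and what it could see nothing of. It had the two reactants, `[H]/[N:6]=[C:2](\C)C(C)C` and `[H]/N=[CH:1]/[NH2:4]`, and the two products, `CC(C)[CH:2](C)[NH2:6]` and `N=[C:1]=[NH:4]`. It also had the list of changing bonds. C2-H1 forms and N6-H4 forms, while C1-H1 breaks and N4-H4 breaks. In the drawings N4-C1 rises to a double bond and C2-N6 drops to a single bond. No energy, no length and no bond order of the calculation lay before it.

From there it reasoned as follows. The forecaster pictured H1 as a hydride-like unit bound for C2, and it pictured H4 as a proton bound for N6. The forecaster thought that the methyl and isopropyl groups on C2 should make that carbon a poorer taker of hydride, and that this would push the barrier up and the saddle point toward the product side. The forecaster argued that the donor would give up its amidine conjugation on becoming a cumulene, so that the step should be about thermoneutral or somewhat costly. To the forecaster this spoke against an early saddle point. Weighing these things, it expected a central transition state. It expected H4 to sit about evenly between N4 and N6, with equal lengths guessed for N4-H4 and N6-H4. For the barrier the forecaster reasoned from what it thought typical of uncatalysed double hydrogen transfers between neutral closed-shell partners.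

Bond orders (Wiberg, IAO basis) and IAO charges are ours, at B3LYP-D3(BJ)/def2-SVP on the geometries of the RGD1 data set. The saddle point and the energies are that set's own: electronic energies at B3LYP-D3/TZVP in the gas phase, each side as the set optimised it, each molecule on its own. The set assigned the saddle point to this reaction with a trained classifier, and it reports no path followed from it at a DFT level.

Now to the saddle point itself, where the reacting atoms form a ring of six atoms. Take the proton side and its new bond to the imine nitrogen. The optimised structure has N6-H4 measuring 1.07 Å at the transition state. The forecast of 1.28 Å for N6-H4 is 0.21 Å longer than the calculated value. The partner bond on the donor nitrogen comes next, with N4-H4 measuring 1.73 Å. On this breaking bond, the forecast of 1.28 Å for N4-H4 is 0.45 Å shorter than the calculated value. The bond orders belong beside these lengths: the analysis yields a bond order of 0.73 for N6-H4 and a bond order of 0.17 for N4-H4.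

The hydride side is the other thing to ask about. There the geometry shows C2-H1 measuring 1.57 Å and C1-H1 measuring 1.22 Å. As shares of the change in bond order, C2-H1 has made 29% of its change in bond order, and C1-H1 has made 30% of its change in bond order. For the two bonds to H4, N6-H4 has made 78% of its change in bond order, and N4-H4 has made 81% of its change in bond order. Between the two new bonds, N6-H4 is further along than C2-H1 at the transition state. The two heavy-atom bonds of the ring show a bond order of 1.54 for N4-C1 at the transition state and a bond order of 1.37 for C2-N6.

Where does that place the saddle point as a whole? The four forming and breaking bonds have made 55% of their change in bond order on average. As to its position, the blind forecast that the transition state would be central holds: the transition state is central.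

The energies remain. Between the two sides the calculation gives a 2.1 kcal/mol reaction energy. For the way back there is a 34.9 kcal/mol reverse barrier above the separate products. In the forward direction the climb is a barrier above the separate reactants that comes to 37.0 kcal/mol. Here the blind forecast of 30.0 kcal/mol for the barrier lies 7.0 kcal/mol under the calculated value. A second calculation, at the more reliable ωB97M-V/def2-TZVP//B3LYP-D3(BJ)/def2-SVP and with each molecule at its lowest located minimum, gives this step a forward barrier of 45.4 kcal/mol.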